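`C[C:4]([CH3:7])=[CH:10][CH-:9][N+:1]#[C:2]C#N>>C[C:4](=[CH2:7])/[CH:10]=[CH:9]\[N:1]=[CH:2]\C#N`

`C[C:4]([CH3:7])=[CH:10][CH-:9][N+:1]#[C:2]c1ccco1>>C[C:4](=[CH2:7])/[CH:10]=[CH:9]\[N:1]=[CH:2]\c1ccco1`

One class holds both reactions shown: taken from left to right as drawn, either one is a [1,6] shift of hydrogen from a methyl group, cis to the dipole on the far carbon of the vinyl group, to the nitrile carbon of a C-vinyl nitrile ylide, giving a 2-azatriene.

The two structures differ in one group, the one on C2: a cyano group in the cyano member, a 2-furyl group in the 2-furyl member. On the left-hand side of each reaction stands the ylide. There C2 carries a triple bond to N1, which bears the positive charge, and N1 is joined to C9, which bears the negative charge. C9 is joined to C10, and C10 carries a double bond to C4, which holds two methyl groups; C7 is the carbon of one of these, and H7 is one of its hydrogens. On the right-hand side stands the product. In both reactions the H7-C2 bond forms and the H7-C7 bond breaks. C7-C4 rises to a double bond, C10-C9 rises to a double bond, and C4-C10 drops to a single bond. The triple bond from nitrogen to the nitrile carbon is a double bond on the right-hand side, and both charges are gone. On each side the changed group stands on C2, itself an atom whose bonds change: on the left-hand side C2 holds the group and the triple bond, on the right-hand side the group, H7 and the double bond to nitrogen.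

Structures are not part of the comparison: reactants and products are the gas-phase ones in both media; for both members the reaction energy is taken between the reactant and the product, each at its lowest located minimum, right-hand side less left-hand side; lower means more negative or less positive, and a lower member is named only where the two differ by more than 1.0 kcal/mol; what is compared throughout is the electronic reaction energy at B3LYP-D3(BJ)/def2-SVP. The reaction energies in the gas phase are -21.4 kcal/mol (the cyano member) and -22.7 kcal/mol (the 2-furyl member), so that the 2-furyl member lies 1.3 kcal/mol lower. The cyano member has a reaction energy of -21.3 kcal/mol in a conductor-like polarizable continuum model of toluene, the 2-furyl member one of -22.3 kcal/mol: too close to call, the difference being 1.0 kcal/mol. On paper, the 2-furyl member's reaction forwards and the cyano member's backwards add up to an exchange, whose energy is the 2-furyl member's reaction energy less the cyano member's. The shifts from the gas phase to the conductor-like model of toluene are +0.1 kcal/mol (the cyano member) and +0.4 kcal/mol (the 2-furyl member): the difference goes from -1.3 kcal/mol to -1.0 kcal/mol, a change of 0.3 kcal/mol. Within the class (123 counted pairs from 113 reactions), this change of medium shifts a reaction energy by 0.2 kcal/mol and the difference within a pair by 0.2 kcal/mol, median sizes; in eight pairs out of ten the difference changes by at most 0.3 kcal/mol; for the 88 pairs that can be ranked in the gas phase, the ranking in the conductor-like model of toluene is the same in 82, reversed in none and too close to call in 6; this pair was itself counted for the class. Looking ahead to the next pair of this class, no correction is applied: the difference in the gas phase is taken over in the conductor-like model of toluene, and eight times out of ten that misses by 0.3 kcal/mol or less; the lower member stays the lower in 82 of 88 pairs that can be ranked; in this class one reaction energy alone shifts no more than a difference changes: 0.2 kcal/mol against 0.2 kcal/mol in the median; agreement between the two settings is counted; the accuracy of the continuum model is a separate matter. The rule, applied to this pair, misses by 0.3 kcal/mol, within the 0.3 kcal/mol allowed; the 2-furyl member lies lower in the gas phase, while in the conductor-like model of toluene no lower member can be named.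

How often such an estimate holds was counted on some computed cases of the class; for further cases it may hold less often.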